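`C[CH2:1][S:7][S@:3](C(F)(F)F)=[O:9]`

A: Start with the drawing. C1 carries a methyl group and H1, S7 links C1 to S3, and S3 bears the trifluoromethyl group and O9: `C[CH2:1][S:7][S@:3](C(F)(F)F)=[O:9]>>C[CH:1]=[S:7].FC(F)(F)[S:3][OH:9]`

B: What class of step is that?

A: As drawn, from left to right, this step is a syn elimination of a thiosulfinate over five centres, giving a thiocarbonyl compound and a sulfenic acid.

B: Which bonds have to change?

A: The H1-C1 bond breaks, H1-O9 forms and S7-S3 breaks. From the drawing, C1-S7 rises to a double bond and S3-O9 drops to a single bond. The ring at the transition state holds five atoms: C1, S7, S3, O9 and H1.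

B: What would one expect from those structures?

A: The forecaster pictured O9 as an internal base. It expected the weak sulfur-sulfur bond to ease the cleavage. The forecaster reasoned that the trifluoromethyl group would make O9 a poorer base and raise the barrier. It also reasoned that the bonds lost and gained would roughly balance, and that the weak thiocarbonyl would leave the products above the reactant.

B: So how high is the barrier?

A: Unless the sentence names something else, read every energy as electronic energy at ωB97M-V/def2-TZVP on geometries from B3LYP-D3(BJ)/def2-SVP in the gas phase and every barrier as measured from the reactant at its lowest located minimum. The calculation arrives at a barrier of 28.3 kcal/mol at ωB97M-V/def2-TZVP//B3LYP-D3(BJ)/def2-SVP in the gas phase, in electronic energy, above the reactant at its lowest located minimum. The blind forecast of 33.0 kcal/mol for the barrier in electronic energy above the reactant at its lowest located minimum at ωB97M-V/def2-TZVP//B3LYP-D3(BJ)/def2-SVP in the gas phase proved 4.7 kcal/mol too high.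

B: And once vibrations enter?

A: Next comes a barrier of 24.6 kcal/mol at ωB97M-V/def2-TZVP//B3LYP-D3(BJ)/def2-SVP in the gas phase, in electronic energy with zero-point energy, above the reactant at its lowest located minimum. Then comes a barrier of 24.3 kcal/mol at ωB97M-V/def2-TZVP//B3LYP-D3(BJ)/def2-SVP in the gas phase, in enthalpy, above the reactant at its lowest located minimum.

B: What is the free energy of activation, strictly?

A: It is the gap between the transition state and the reactant that enters the rate constant. The step has a barrier of 25.1 kcal/mol at ωB97M-V/def2-TZVP//B3LYP-D3(BJ)/def2-SVP in the gas phase, in free energy (harmonic, 1 atm), above the reactant at its lowest located minimum. Its counterpart for the other standard state is a barrier of 25.1 kcal/mol at ωB97M-V/def2-TZVP//B3LYP-D3(BJ)/def2-SVP in the gas phase, in free energy (harmonic, 1 M), above the reactant at its lowest located minimum.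

B: And the low modes?

A: Their treatment yields a barrier of 24.9 kcal/mol at ωB97M-V/def2-TZVP//B3LYP-D3(BJ)/def2-SVP in the gas phase, in free energy (low modes after Grimme, 1 atm), above the reactant at its lowest located minimum. The other standard state then gives a barrier of 24.9 kcal/mol at ωB97M-V/def2-TZVP//B3LYP-D3(BJ)/def2-SVP in the gas phase, in free energy (low modes after Grimme, 1 M), above the reactant at its lowest located minimum.

B: What happens if we keep the geometries and change the level?

A: Level after level on the same structures (the saddle point and the minima on both sides, from B3LYP-D3(BJ)/def2-SVP), the barrier in electronic energy above the reactant at its lowest located minimum in the gas phase reads 16.6 kcal/mol at B3LYP-D3(BJ)/def2-SVP, 22.8 kcal/mol at ωB97X-D/6-311+G(d,p), 29.0 kcal/mol at ωB97X-D/def2-TZVP and 28.3 kcal/mol at ωB97M-V/def2-TZVP. From B3LYP-D3(BJ)/def2-SVP to ωB97X-D/6-311+G(d,p)//B3LYP-D3(BJ)/def2-SVP the barrier, counted from the reactant at its lowest located minimum, rises by 6.2 kcal/mol; both barriers are in electronic energy in the gas phase. From B3LYP-D3(BJ)/def2-SVP to ωB97X-D/def2-TZVP//B3LYP-D3(BJ)/def2-SVP the barrier, counted from the reactant at its lowest located minimum, rises by 12.4 kcal/mol; both barriers are in electronic energy in the gas phase.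

B: Where does the step lead?

A: The path has a reaction energy of 6.5 kcal/mol at ωB97M-V/def2-TZVP//B3LYP-D3(BJ)/def2-SVP in the gas phase, in electronic energy, between the minima at the two ends of the path. It also has a reaction energy of -1.8 kcal/mol at B3LYP-D3(BJ)/def2-SVP in the gas phase, in electronic energy, between the minima at the two ends of the path. The step carries a reaction energy of 14.8 kcal/mol at ωB97M-V/def2-TZVP//B3LYP-D3(BJ)/def2-SVP in the gas phase, in electronic energy, between the separate, relaxed molecules of the two sides. The blind forecast of 9.0 kcal/mol for the reaction energy in electronic energy between the separate, relaxed molecules of the two sides at ωB97M-V/def2-TZVP//B3LYP-D3(BJ)/def2-SVP in the gas phase proved 5.8 kcal/mol too low.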